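What can be read off the drawings, before any energy is asked for? The methoxy member reacts as `COC(=O)C[N+:8](=[CH2:5])[O-:7].CO/[CH:1]=[CH:4]/C>>COC(=O)C[N:8]1[CH2:5][C@H:4](C)[C@@H:1](OC)[O:7]1` and the methyl member as `COC(=O)C[N+:8](=[CH2:5])[O-:7].C/[CH:4]=[CH:1]/C>>COC(=O)C[N:8]1[CH2:5][C@H:4](C)[C@@H:1](C)[O:7]1`. Both start from the same partner, `COC(=O)C[N+:8](=[CH2:5])[O-:7]`. In both, C5-C4 and O7-C1 form, and a five-membered ring closes. C4 carries a methyl group in both members. C1 carries the group that varies: methoxy in one, methyl in the other. The change sits on an atom that gains a bond, and C4, the other alkene carbon, stands right beside it.

What should that change do? From the structures the forecaster reasoned that a methoxy group would be a strong pi donor. It expected the oxygen lone pair to raise the alkene's occupied pi level and to build up electron density on C4. The forecaster argued that C4 would bond to the electrophilic C5 and that C1 would bond to the nucleophilic O7. A methyl group on C1 was thought to be only weakly donating. The forecaster expected the methoxy member to have the lower barrier, and it guessed a figure for the gap between the two.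

Unless the sentence names something else, read every energy as electronic energy at ωB97M-V/def2-TZVP on geometries from B3LYP-D3(BJ)/def2-SVP in the gas phase and every barrier as measured from the separated molecules. Where a member can go endo or exo, its endo transition state is the one taken; the exo paths are not compared here. Endo and exo go by the alkene's methyl group here, and not by the group that is varied. The blind forecast that the methoxy member would have the lower barrier holds: the barrier in electronic energy above the separated molecules at ωB97M-V/def2-TZVP//B3LYP-D3(BJ)/def2-SVP in the gas phase for the methyl member, 12.8 kcal/mol, is higher than that for the methoxy member, 10.7 kcal/mol. As for the size of the effect, the blind forecast of 4.0 kcal/mol for the gap by which the methoxy member would lie below the other, both barriers taken in electronic energy above the separated molecules at ωB97M-V/def2-TZVP//B3LYP-D3(BJ)/def2-SVP in the gas phase, came out 1.9 kcal/mol too large, which counts as a hit.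

Which gap stands between the two members, then? In the calculation, the barrier in electronic energy above the separated molecules at ωB97M-V/def2-TZVP//B3LYP-D3(BJ)/def2-SVP in the gas phase of the methoxy member lies 2.1 kcal/mol below that of the methyl member.

A barrier says nothing yet about the atoms. What has to be known next is the state of the bond at the carbon that bears the varied group. O7-C1 at the transition state of the methyl member, 2.20 Å, is shorter than that bond at the transition state of the methoxy member, 2.29 Å. And the bond at the neighbouring carbon? C5-C4 at the transition state of the methyl member, 2.14 Å, is longer than that bond at the transition state of the methoxy member, 2.10 Å.

Distances alone leave a question open, and a second measure is needed. By bond order is meant the Wiberg bond order in the IAO basis, at B3LYP-D3(BJ)/def2-SVP. What share of their change have the two forming bonds made? The mean share of their change in bond order that the two forming bonds have made at the transition state of the methyl member, 37%, and that at the transition state of the methoxy member, 34%, are about the same. How evenly do they change? The synchronicity at the transition state of the methoxy member, 0.76, is smaller than that at the transition state of the methyl member, 0.89. And where on the path does the saddle point stand? The transition state is early in both members.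

Where does the step end? The reaction energy in electronic energy between the separate, relaxed molecules of the two sides at ωB97M-V/def2-TZVP//B3LYP-D3(BJ)/def2-SVP in the gas phase for the methoxy member, -42.4 kcal/mol, is lower than that for the methyl member, -38.6 kcal/mol. What of the barriers at the geometry's own level? The barrier in electronic energy above the separated molecules at B3LYP-D3(BJ)/def2-SVP in the gas phase for the methoxy member, 5.1 kcal/mol, is lower than that for the methyl member, 7.1 kcal/mol.

Does the O7-C1 distance at the transition state go along with the barrier in this pair?

In this pair the lower barrier in electronic energy above the separated molecules at ωB97M-V/def2-TZVP//B3LYP-D3(BJ)/def2-SVP in the gas phase goes with the longer O7-C1 distance at the transition state.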